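What could the forecaster see, and what not? It had the two reactants, `C=[C:9](C)[CH:2]=O` and `CC[NH:6]C`, the two products, `CC[N:6](C)[CH:2]=O` and `C=[CH:9]C`, and the list of bonds that change. It had no energy, no length and no bond order. As drawn, the amine nitrogen N6 carries H6, and the aldehyde carbon C2 is bonded to the alkene carbon C9. In the products N6 is bonded to C2, and the former H6 sits on C9. So N6-C2 forms and H6-C9 forms, while N6-H6 breaks and C9-C2 breaks. The four reacting atoms make a ring of four atoms at the transition state.

What has to be known for a barrier? The forecaster reasoned that a small ring of reacting atoms would be costly. It reasoned that C9 would take up the hydrogen only once the bond between the two unsaturated carbons was substantially cleaved. It expected the loss of conjugation between alkene and carbonyl group to add to the cost. It thought that the stabilisation of the amide product would hardly be felt at the transition state. It argued that cleaving a carbon-carbon bond should cost more than a four-centre addition of an amine across a carbonyl group, and it expected a barrier beyond that comparison.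

What has to be known for the geometry? The forecaster pictured the nitrogen as essentially bound to C2, so that the new bond should stand close to its final length. It expected the hydrogen to be in flight between N6 and C9, with the bond from nitrogen to hydrogen stretched. It concluded that one largely formed bond and a hydrogen in the middle would average to a central transition state.

The RGD1 data set reports no path followed from this saddle point at a DFT level; it assigned the saddle point to this reaction with a trained classifier. The saddle point and the energies are the set's: electronic energies at B3LYP-D3/TZVP in the gas phase, each side as the set optimised it, each molecule on its own. Ours, at B3LYP-D3(BJ)/def2-SVP on the set's geometries, are the bond orders (Wiberg, IAO basis) and the IAO charges.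

How close is the nitrogen to the carbonyl carbon? The optimised saddle point has N6-C2 measuring 1.59 Å at the transition state, and the forecast of 1.55 Å for N6-C2 is 0.04 Å shorter than the calculated value and counts as a hit. How stretched is the bond from nitrogen to hydrogen? The same structure shows N6-H6 measuring 1.20 Å. On that length, the forecast of 1.30 Å for N6-H6 is 0.10 Å longer than the calculated value and counts as a hit. The other two sides of the ring complete the geometry, with H6-C9 measuring 1.51 Å and C9-C2 measuring 2.17 Å.

Lengths alone do not say how much bonding is present, and here the bond orders are the thing to ask for. For the two forming bonds, the bond order of H6-C9 at the transition state, 0.31, is smaller than that of N6-C2, 0.77. For the two breaking bonds, the bond order of N6-H6 at the transition state, 0.50, is larger than that of C9-C2, 0.33. What share of its change has each bond made? On the heavy-atom pair: N6-C2 has made 62% of its change in bond order at the transition state, and C9-C2 has made 68% of its change in bond order. On the two bonds to hydrogen: N6-H6 has made 45% of its change in bond order, and H6-C9 has made 33% of its change in bond order. Set against each other, at the transition state, N6-H6 is less advanced than N6-C2, and C9-C2 is further along than H6-C9 at the transition state. Where does the saddle point stand as a whole? The average answers that: on average the four forming and breaking bonds stand at 52% of their change in bond order at the transition state. The blind forecast that the transition state would be central holds: the saddle point is central.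

Now the energies. How do the two sides compare? The calculation finds a reaction energy that comes to -13.2 kcal/mol. For the way back it gives a 73.2 kcal/mol reverse barrier above the separate products. How high is the forward climb? It comes out as a 60.0 kcal/mol barrier above the separate reactants; the blind forecast of 60.0 kcal/mol for the barrier is exactly the calculated value and counts as a hit.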